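`c1ccc([C:2](=[O:7])[N-:3][N+:9]#[C:1]c2ccoc2)cc1`

Which bonds have to be made and broken among C1, O7, C2, N3 and N9 in `c1ccc([C:2](=[O:7])[N-:3][N+:9]#[C:1]c2ccoc2)cc1>>c1ccc(-[c:2]2[o:7][c:1](-c3ccoc3)[n:9][n:3]2)cc1`?

The step drawn here, read from left to right, is a ring closure of an N-acyl nitrile imine to a 1,3,4-oxadiazole.

One bond has to be made, and that is C1-O7. No bond is broken outright, and the same atoms stand on both sides of the arrow. Three bonds change their order. C2-O7 drops to a single bond, N3-C2 rises to a double bond, and C1-N9 drops to a double bond.

What is the reactant? It is a single molecule, and its reacting atoms form an open chain of five: O7, C2, N3, N9, C1. C2 is a carbonyl carbon, doubly bonded to O7 and singly bonded to N3. N3 has the formal negative charge, with C2 and N9 as its two neighbours and no hydrogen. N9 has the formal positive charge and is triply bonded to C1.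

What else sits at the reacting atoms? C2 bears a phenyl ring. C1 bears a furan ring, joined through the carbon next but one to the furan oxygen. Neither ring has a bond on the list of changes. O7, N3 and N9 bear no substituent.

What is new in the product? The new C1-O7 bond closes a five-membered ring of O7, C1, N9, N3 and C2, and the formal charges are gone. O7 now links C1 and C2, each of which keeps its ring substituent.

Counted from the reactant at its lowest located minimum: electronic energies, gas phase, geometries from B3LYP-D3(BJ)/def2-SVP throughout.

6.6 kcal/mol at B3LYP-D3(BJ)/def2-SVP, 4.5 kcal/mol at ωB97M-V/def2-TZVP: this step's barrier moves by -2.1 kcal/mol between the two. Of its class 49 steps are computed alike: for them that move has a median of -1.4 kcal/mol, and eight of ten lie between -2.2 kcal/mol and -1.3 kcal/mol: this step lies inside that span. What to allow for on a next step of this class computed alike: 0.8 kcal/mol around the barrier at B3LYP-D3(BJ)/def2-SVP with the class's median added, as in eight of ten or more of these steps. For this step the sum is 5.2 kcal/mol and the barrier at ωB97M-V/def2-TZVP 4.5 kcal/mol: 0.7 kcal/mol apart, within the allowance; taken as it is, the barrier at B3LYP-D3(BJ)/def2-SVP misses that at ωB97M-V/def2-TZVP by 2.1 kcal/mol; this step is itself among the 49 steps counted.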